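Start with what sits on the reacting carbons in `N/[CH:2]=[CH:5]\[CH:7](N)[NH2:1]`. C7 carries two amino groups, one of which is N1, and a hydrogen. C7 is joined to C5, and C5 is joined by a double bond to C2, which carries an amino group of its own. The product `N[CH:2]1[CH:5]([NH2:1])[CH:7]1N` is a three-membered carbon ring with one amino group on each carbon. To get there, C7-C2 forms and closes the ring, N1-C5 forms, and C7-N1 breaks, so N1 moves from one carbon to its neighbour. The C5-C2 bond drops to a single bond. The reacting atoms C7, N1, C5 and C2 make up a ring of four atoms at the transition state.

What would one expect from the drawing alone? The forecaster reasoned that the amino group staying on C7 could support positive character there as N1 leaves. It reasoned that the amino group on C2 should make the double bond willing to reach for C7, mistakenly treating C2 as the nucleophilic end, which in this enamine is C5. The ring closure was therefore expected to come first, with N1 still largely attached. The forecaster thought that N1 would slide across to C5 only afterwards, in a second phase of the path. The forecaster judged that the product should lie well above the reactant, and it reasoned that the transition state would therefore be late. Cutting a carbon-nitrogen single bond while building a small ring should be costly, the forecaster argued, even with help from the remaining amino group.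

Now the computed path, walked from the reactant end. Two conventions come first. On energies, barriers are counted from the minimum at the reactant end of the path; unless something else is named they are given in electronic energy, in the gas phase, at B3LYP-D3(BJ)/def2-SVP. On the bonds, by bond order is meant the Wiberg bond order in the IAO basis, by charge the IAO charge.

The place to look at the start is the leaving nitrogen and the two carbons it sits between: at 1% of the stretch of the path in which the bonds change the electronic energy at B3LYP-D3(BJ)/def2-SVP in the gas phase is 18.6 kcal/mol above the minimum at the reactant end of the path, with C7-C2 at 2.51 Å (bond order 0.00), N1-C5 at 2.27 Å (0.06), C7-N1 at 1.63 Å (0.86).

The next thing to ask is how high the top of the path stands. The calculation gives a barrier in electronic energy above the minimum at the reactant end of the path at B3LYP-D3(BJ)/def2-SVP in the gas phase that comes to 67.4 kcal/mol. A single-point energy on the same geometries yields a barrier in electronic energy above the minimum at the reactant end of the path at ωB97M-V/def2-TZVP//B3LYP-D3(BJ)/def2-SVP in the gas phase that comes to 70.9 kcal/mol. Against that height, the blind forecast of 48.0 kcal/mol for the barrier in electronic energy above the minimum at the reactant end of the path at B3LYP-D3(BJ)/def2-SVP in the gas phase lies 19.4 kcal/mol under the calculated value.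

Where on the path is that top? In the calculation the transition state lies at 39% of the stretch of the path in which the bonds change. The blind forecast that the transition state would be late does not hold: judged by how far the bond changes have come, the transition state is central.

Which of the two new bonds is made ahead of the other? The nitrogen's new attachment has its midpoint marked in the calculation: N1-C5 reaches half of its change at 34% of the stretch of the path in which the bonds change. For the ring-closing bond, C7-C2 reaches half of its change at 68% of that stretch. The sequence: the blind forecast that C7-C2 would change before N1-C5 along the path does not hold: along the path C7-C2 lags behind N1-C5. The bond that N1 gives up can be set against the ring closure too, and along the path C7-C2 lags behind C7-N1.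

Does the path pause anywhere between the nitrogen shift and the ring closure? As to its overall form, the blind forecast that the path would run in two stages does not hold: the path has a single stage.

What remains is the product end, where the distance between C7 and C2 is the one to watch: at 99% of the stretch of the path in which the bonds change the electronic energy at B3LYP-D3(BJ)/def2-SVP in the gas phase is 22.7 kcal/mol above the minimum at the reactant end of the path, with C7-C2 at 1.72 Å (bond order 0.81), N1-C5 at 1.43 Å (1.04), C7-N1 at 2.58 Å (0.02).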